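`C[S:3][O:7][CH2:1][C:5]#[C:9]c1ccccn1`

C9-S3 has to be made and C1-O7 has to be broken in `C[S:3][O:7][CH2:1][C:5]#[C:9]c1ccccn1>>C[S@@:3](=[O:7])[C:9](c1ccccn1)=[C:5]=[CH2:1]`. The step drawn here, read from left to right, is a [2,3]-sigmatropic rearrangement of a propargylic sulfenate to an allenyl sulfoxide. In the reactant, a methyl group stands on S3, S3 is singly bonded to O7, and O7 is bonded to the methylene carbon C1. C1 carries two hydrogens and is joined to C5, one end of a carbon-carbon triple bond. The other end of that triple bond, C9, bears a pyridine ring through the ring carbon next to the ring nitrogen. C5 carries no hydrogen and no further group. In the product, S3 has three neighbours: the methyl carbon, O7 and C9, and it is drawn with a defined configuration. With its bond to C1 gone, O7 is a terminal oxygen, and O7-S3 rises to a double bond. The new C9-S3 bond gives C9 the neighbours S3, C5 and the pyridine ring carbon. C5-C1 rises to a double bond, and C9-C5, triple in the reactant, is drawn double. C5 now stands between two double bonds, and C1 is a terminal methylene end. Each reaction energy is taken between the reactant and the product, each at its lowest located minimum; electronic energies in the gas phase are used throughout; both levels are run on one set of geometries, from B3LYP-D3(BJ)/def2-SVP. The reaction energy of this step is -2.3 kcal/mol at M06-2X/def2-TZVP, -5.2 kcal/mol at ωB97M-V/def2-TZVP: a shift of -2.9 kcal/mol. Within the class, over 138 counted steps, the shift has a median of -2.6 kcal/mol, eight of ten from -3.4 kcal/mol to -1.9 kcal/mol; this step is not among those counted; it lies inside that span. On a further step of the class, take 2.6 kcal/mol off the value at M06-2X/def2-TZVP, and the result estimates that step's reaction energy at ωB97M-V/def2-TZVP; 0.8 kcal/mol is the margin, as far as that span reaches from the median; it is the shift's spread that the margin measures: how near either level comes to the true value is another matter. Applied to this step, the rule turns -2.3 kcal/mol into -4.9 kcal/mol (less 2.6 kcal/mol); the value computed at ωB97M-V/def2-TZVP is -5.2 kcal/mol; the difference, 0.3 kcal/mol, is inside the margin; the rule aside, 2.9 kcal/mol separates the value at M06-2X/def2-TZVP from the value at ωB97M-V/def2-TZVP.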